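Which number should I quote as the barrier of this step, when the same saddle point seems to have several?

Let us start with the drawn reaction, `C1C[N+:9]([O-:8])=[CH:5]C1.C[C:6](C)=[CH:3]C(F)F>>C[C:6]1(C)[C@@H:5]2CCC[N:9]2[O:8][C@H:3]1C(F)F`, and look at what sits on the reacting atoms. On the alkene, C6 carries two methyl groups, while C3 carries one hydrogen and a difluoromethyl group. In the other partner, C5 carries one hydrogen and is double-bonded to N9, and three methylene groups link the two atoms into a five-membered ring. N9 bears a formal positive charge, and O8 on N9 bears a formal negative one.

As drawn, from left to right, this step is a 1,3-dipolar cycloaddition of a nitrone to an alkene.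

Two bonds form, C5-C6 and O8-C3, while C5-N9 and C6-C3 each drop to a single bond.

Before any numbers, think as someone with only these structures would. The forecaster thought the alkene essentially unactivated. It reasoned that neither the two methyl groups nor the difluoromethyl group should have a strong effect. The forecaster reasoned that a quaternary carbon at C6 should cost energy in the transition state. The forecaster expected a barrier above that of a simple terminal alkene. The forecaster reasoned that trading two pi bonds for two sigma bonds and a new ring should release much energy. It expected the quaternary carbon and the ring fusion to trim that gain.

Now we need a reference point. Here the level is ωB97M-V/def2-TZVP//B3LYP-D3(BJ)/def2-SVP in the gas phase, energies are told in electronic energy and a barrier is measured from the separated molecules, save where something else is named. On that footing, the calculation finds a 13.8 kcal/mol barrier above the separated molecules, in electronic energy at ωB97M-V/def2-TZVP//B3LYP-D3(BJ)/def2-SVP in the gas phase. The blind forecast of 19.0 kcal/mol for the barrier in electronic energy above the separated molecules at ωB97M-V/def2-TZVP//B3LYP-D3(BJ)/def2-SVP in the gas phase lies 5.2 kcal/mol over the calculated value.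

Next, we walk through the kinds of energy, one at a time. The vibrations of the molecules come in first, and the result is a 15.5 kcal/mol barrier above the separated molecules, in electronic energy with zero-point energy at ωB97M-V/def2-TZVP//B3LYP-D3(BJ)/def2-SVP in the gas phase. The enthalpy of activation is the enthalpy difference between the saddle point and the starting molecules, which includes thermal energy and the pressure-volume term. For this step we have a 14.7 kcal/mol barrier above the separated molecules, in enthalpy at ωB97M-V/def2-TZVP//B3LYP-D3(BJ)/def2-SVP in the gas phase. Free energy comes next, with a 29.5 kcal/mol barrier above the separated molecules, in free energy (harmonic, 1 atm) at ωB97M-V/def2-TZVP//B3LYP-D3(BJ)/def2-SVP in the gas phase. The treatment of the low modes brings us to a 29.8 kcal/mol barrier above the separated molecules, in free energy (low modes after Grimme, 1 atm) at ωB97M-V/def2-TZVP//B3LYP-D3(BJ)/def2-SVP in the gas phase. The standard state is one further choice, and the harmonic treatment then has a 27.6 kcal/mol barrier above the separated molecules, in free energy (harmonic, 1 M) at ωB97M-V/def2-TZVP//B3LYP-D3(BJ)/def2-SVP in the gas phase. The low-mode treatment has a 27.9 kcal/mol barrier above the separated molecules, in free energy (low modes after Grimme, 1 M) at ωB97M-V/def2-TZVP//B3LYP-D3(BJ)/def2-SVP in the gas phase.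

You should also ask where the count begins. So far, every value has started from the separated molecules. The two partners can also form a complex, and that minimum is a starting point of its own. From there the calculation shows a 20.7 kcal/mol barrier above the complex of the two partners, in electronic energy at ωB97M-V/def2-TZVP//B3LYP-D3(BJ)/def2-SVP in the gas phase. The free-energy count from that complex shows a 25.0 kcal/mol barrier above the complex of the two partners, in free energy (harmonic, 1 atm) at ωB97M-V/def2-TZVP//B3LYP-D3(BJ)/def2-SVP in the gas phase.

Finally, where does the step lead?

The step has a reaction energy of -23.3 kcal/mol between the minima at the two ends of the path, in electronic energy at ωB97M-V/def2-TZVP//B3LYP-D3(BJ)/def2-SVP in the gas phase.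

The geometry method alone has a reaction energy of -16.5 kcal/mol between the minima at the two ends of the path, in electronic energy at B3LYP-D3(BJ)/def2-SVP in the gas phase.

The step also has a reaction energy of -30.2 kcal/mol between the separate, relaxed molecules of the two sides, in electronic energy at ωB97M-V/def2-TZVP//B3LYP-D3(BJ)/def2-SVP in the gas phase.

The blind forecast of -24.0 kcal/mol for the reaction energy in electronic energy between the separate, relaxed molecules of the two sides at ωB97M-V/def2-TZVP//B3LYP-D3(BJ)/def2-SVP in the gas phase lies 6.2 kcal/mol over the calculated value.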